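How high is the barrier in this step, and what does its transition state look like: `COC[C@@H]1[C@@H](C(=O)OC)[C@H:2]2[CH:1]=[CH:8][C@@H:5]1[N:4]=[N:3]2>>COC[C@@H]1[C@@H](C(=O)OC)[CH:2]=[CH:1][CH:8]=[CH:5]1.[N:4]#[N:3]`?

On seeing the structures the forecaster thought that the bridge of two nitrogens would leave as dinitrogen in a single event. As drawn, from left to right, this step is a retro-Diels-Alder loss of dinitrogen from the bicyclic adduct of an azine and an alkene.

Let us read the drawing slowly before any number comes in. One six-membered ring runs through C2, C1, C8, C5, N4 and N3. It holds a double bond between C1 and C8 and another between N4 and N3. C2 and C5 are the bridgeheads. Two saturated carbons link them on the other side: the one next to C2 bears the ester group, and the one next to C5 bears the methoxymethyl group. As drawn, two bonds break, C5-N4 and N3-C2. On the right of the arrow, C1-C8 has dropped to a single bond, and C2-C1 and C5-C8 have each risen to a double bond, which gives a conjugated diene across the four carbons. N4-N3 has risen to a triple bond, and N4 and N3 leave as dinitrogen.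

From this drawing the forecaster worked toward the transition state. The forecaster reasoned that the stability of the departing dinitrogen and the gain of conjugation would make the step strongly exothermic. It reasoned that such a step should have a transition state resembling the reactant, and it concluded that the saddle point should be early. The forecaster expected both carbon-nitrogen bonds to be stretched but short of full separation. It thought the ester group near C2 might weaken N3-C2 slightly by electron withdrawal, and it expected that bond to lengthen a little beyond C5-N4. A cyclic flow of electrons should stabilise the diene and the dinitrogen in one transition state, and the forecaster judged that this would ease the climb.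

Now we can turn to the calculation and take the stretched bonds one at a time. The optimised reactant has a C5-N4 distance of 1.52 Å at the reactant end of the path. The saddle point shows a C5-N4 distance of 1.82 Å at the transition state. The forecast of 2.08 Å for C5-N4 was 0.26 Å too long.

On the other side of the ring, the reactant structure has an N3-C2 distance of 1.52 Å at the reactant end of the path. The saddle point carries an N3-C2 distance of 1.82 Å at the transition state. The forecast of 2.11 Å for N3-C2 was 0.29 Å too long.

Next come the bond orders, which let us follow the electrons. By bond order is meant the Wiberg bond order in the IAO basis, by charge the IAO charge, at B3LYP-D3(BJ)/def2-SVP. The two breaking bonds stand at a bond order of 0.59 for C5-N4 at the transition state and a bond order of 0.59 for N3-C2. The carbon skeleton shows a bond order of 1.24 for C2-C1 and a bond order of 1.24 for C5-C8, beside a bond order of 1.60 for C1-C8. The departing pair of nitrogens has a bond order of 2.32 for N4-N3.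

How far have the bonds come? On average the two breaking bonds stand at 36% of their change in bond order. The blind forecast that the transition state would be early holds: the saddle point is early. The path has a single stage, and along the path N3-C2 and C5-N4 change together. The calculation also gives a synchronicity of 1.00 at the transition state.

That leaves the question you began with, the height of the climb. Barriers are counted from the minimum at the reactant end of the path; unless something else is named they are given in electronic energy, in the gas phase, at M06-2X/def2-TZVP//B3LYP-D3(BJ)/def2-SVP. For this step the calculation finds a reaction energy in electronic energy between the minima at the two ends of the path at M06-2X/def2-TZVP//B3LYP-D3(BJ)/def2-SVP in the gas phase that comes to -40.6 kcal/mol. The climb itself comes out as a 9.0 kcal/mol barrier in electronic energy above the minimum at the reactant end of the path at M06-2X/def2-TZVP//B3LYP-D3(BJ)/def2-SVP in the gas phase. The blind forecast of 19.0 kcal/mol for the barrier in electronic energy above the minimum at the reactant end of the path at M06-2X/def2-TZVP//B3LYP-D3(BJ)/def2-SVP in the gas phase was 10.0 kcal/mol too high.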